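`CC(=O)[CH:3]=[N+:9]=[N-:6].CC(C)C[C:1]#[CH:2]`

Two bonds to make, C3-C1 and N6-C2, and none drawn as broken. The step: `CC(=O)[CH:3]=[N+:9]=[N-:6].CC(C)C[C:1]#[CH:2]>>CC(=O)[C@@H:3]1[N:9]=[N:6][CH:2]=[C:1]1CC(C)C`. The step drawn here, read from left to right, is a 1,3-dipolar cycloaddition of a diazo compound to an alkyne.

I read the left side. The diazo compound runs C3, N9, N6 in a chain, with N9 in the middle. C3 carries the carbonyl group and one hydrogen. The alkyne has C1 and C2 as its two triple-bonded carbons. C1 carries the isobutyl chain, and C2 carries one hydrogen.

I read the right side next. C3 is joined to C1. N6 is joined to C2. N9 stays joined to both C3 and N6. So the chain and the alkyne carbons close a ring. I count it in the product: C3, N9, N6, C2, C1. Five atoms. C3-N9 drops to a single bond. C1-C2 is triple on the left and double on the right. N9-N6 is drawn double on both sides. The carbonyl group on C3 stays outside the new ring, and so does the isobutyl chain on C1. That settles what the structures can tell me. I commit to this atom map and move on to the path.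

I need a scale for the energies and for the bonds. Here the level is B3LYP-D3(BJ)/def2-SVP in the gas phase, energies are told in electronic energy and a barrier is measured from the complex of the two partners, save where something else is named. By bond order is meant the Wiberg bond order in the IAO basis, by charge the IAO charge.

I walk the path from the reactant end. The atoms to watch are C3 and C1, and N6 and C2. In the calculation, 3% into the stretch of the path in which the bonds change, the electronic energy at B3LYP-D3(BJ)/def2-SVP in the gas phase stands at 13.3 kcal/mol above the complex of the two partners; C3-C1 is 2.62 Å long (bond order 0.06), N6-C2 is 2.49 Å long (0.07).

Where does the transition state lie? The transition state is reached at 34% of the stretch of the path in which the bonds change. How high does it stand? The climb to it carries a barrier that comes to 22.2 kcal/mol in electronic energy above the complex of the two partners at B3LYP-D3(BJ)/def2-SVP in the gas phase. Beside it stands a barrier that comes to 25.0 kcal/mol in electronic energy above the complex of the two partners at ωB97M-V/def2-TZVP//B3LYP-D3(BJ)/def2-SVP in the gas phase. Is this transition state early or late? Early or late is judged here by the bond orders: on average the two forming bonds have come 29% of their way at the transition state (early under 40%, late over 60%), which makes it early; the place on the way, in per cent of the stretch, is a second measure. The path runs in one stage.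

I stay with C3-C1 and N6-C2 and go on along the path. Next, 52% into the stretch of the path in which the bonds change, the electronic energy at B3LYP-D3(BJ)/def2-SVP in the gas phase stands at 17.1 kcal/mol above the complex of the two partners; C3-C1 is 2.08 Å long (bond order 0.53), N6-C2 is 2.00 Å long (0.57). The point at 52% of that stretch is not the path's end: its energy stands 55.9 kcal/mol above the minimum at the product end of the path. The step carries a reaction energy that comes to -38.8 kcal/mol in electronic energy between the minima at the two ends of the path at B3LYP-D3(BJ)/def2-SVP in the gas phase.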